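We begin at the whiteboard with what sits on the reacting atoms in `C[Si](C)(C)[C:1](=[CH2:7])[CH2:5][O:6][C:3](C)=[S:9]>>C[Si](C)(C)[C:1]([CH2:7][S:9][C:3](C)=[O:6])=[CH2:5]`. C1 carries the trimethylsilyl group and two methylene carbons: C7 by a double bond, C5 by a single bond. C5 bears O6, and O6 leads to C3, which carries a methyl group and the doubly bonded sulfur S9.

Reading across the arrow, we see that S9-C7 forms and O6-C5 breaks. C3-O6 rises to a double bond and S9-C3 drops to a single bond, while C5-C1 rises to a double bond and C1-C7 drops to a single bond. The step drawn here, read from left to right, is a concerted [3,3] rearrangement of an O-allylic thiono compound to the S-allylic thiolo compound.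

We take the saddle point and the minima on both sides as optimised at B3LYP-D3(BJ)/def2-SVP, and every other level here is a single point on those geometries. At the saddle point, the reacting atoms form a ring of six atoms, a chair. How high is the barrier, and how far does the number differ from level to level? What does each level give for the reaction energy?

What follows is electronic energy at B3LYP-D3(BJ)/def2-SVP in the gas phase wherever nothing else is named, with each barrier counted from the reactant at its lowest located minimum. The geometry's own level gives a barrier of 28.6 kcal/mol at B3LYP-D3(BJ)/def2-SVP in the gas phase, in electronic energy, above the reactant at its lowest located minimum. With the basis set exchanged, we write down a barrier of 28.4 kcal/mol at B3LYP-D3(BJ)/6-31G(d)//B3LYP-D3(BJ)/def2-SVP in the gas phase, in electronic energy, above the reactant at its lowest located minimum. Another functional on the geometry's own basis set yields a barrier of 32.0 kcal/mol at PBE0-D3(BJ)/def2-SVP//B3LYP-D3(BJ)/def2-SVP in the gas phase, in electronic energy, above the reactant at its lowest located minimum. The last level, with both its functional and its basis set different from the geometry's own, gives a barrier of 34.5 kcal/mol at M06-2X/def2-TZVP//B3LYP-D3(BJ)/def2-SVP in the gas phase, in electronic energy, above the reactant at its lowest located minimum.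

Now the reaction energy, level by level, in the same order. We start the column with a -12.2 kcal/mol reaction energy at B3LYP-D3(BJ)/def2-SVP in the gas phase, in electronic energy, between the reactant and the product, each at its lowest located minimum. Beneath it we write a -11.5 kcal/mol reaction energy at B3LYP-D3(BJ)/6-31G(d)//B3LYP-D3(BJ)/def2-SVP in the gas phase, in electronic energy, between the reactant and the product, each at its lowest located minimum. The next line holds a -12.2 kcal/mol reaction energy at PBE0-D3(BJ)/def2-SVP//B3LYP-D3(BJ)/def2-SVP in the gas phase, in electronic energy, between the reactant and the product, each at its lowest located minimum. The column ends with a -11.2 kcal/mol reaction energy at M06-2X/def2-TZVP//B3LYP-D3(BJ)/def2-SVP in the gas phase, in electronic energy, between the reactant and the product, each at its lowest located minimum.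

How far does each barrier stand from the one at the geometry's own level? Beginning with the exchanged basis set, set against B3LYP-D3(BJ)/def2-SVP, B3LYP-D3(BJ)/6-31G(d)//B3LYP-D3(BJ)/def2-SVP moves the barrier, counted from the reactant at its lowest located minimum, by 0.2 kcal/mol, which counts as about the same, both in electronic energy in the gas phase. For the other functional on the geometry's own basis set, set against B3LYP-D3(BJ)/def2-SVP, PBE0-D3(BJ)/def2-SVP//B3LYP-D3(BJ)/def2-SVP raises the barrier, counted from the reactant at its lowest located minimum, by 3.4 kcal/mol, both in electronic energy in the gas phase. For the last level, set against B3LYP-D3(BJ)/def2-SVP, M06-2X/def2-TZVP//B3LYP-D3(BJ)/def2-SVP raises the barrier, counted from the reactant at its lowest located minimum, by 5.9 kcal/mol, both in electronic energy in the gas phase.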